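`C=C[C:1]#[N+:7][O-:8].c1coc([C:5]#[N:4])n1>>C=C[c:1]1[n:7][o:8][c:5](-c2ncco2)[n:4]1`

`C=C[C:1]#[N+:7][O-:8].COC[C:5]#[N:4]>>C=C[c:1]1[n:7][o:8][c:5](COC)[n:4]1`

Each of the two reactions drawn here, read from left to right, is a 1,3-dipolar cycloaddition of a nitrile oxide to a cyano group.

The oxazol-2-yl member and the methoxymethyl member share one nitrile oxide: a vinyl group stands on C1, C1 is triple-bonded to N7, N7 carries the formal positive charge, and O8 on N7 carries the formal negative charge. They also share the cyano group of the second molecule, with C5 triple-bonded to N4. In both reactions two bonds form, C1-N4 and O8-C5, and no bond is drawn as breaking. C1-N7 and N4-C5, triple in the reactants, stand as ring bonds in the products. The new ring has five atoms, in the sequence C1, N7, O8, C5, N4. The one group that is changed sits on C5, an atom that gains a bond. In the oxazol-2-yl member it is an oxazole ring of five atoms, attached to C5 through the ring carbon that stands between its oxygen and its nitrogen. In the methoxymethyl member it is a methylene carbon bearing a methoxy group. Each product keeps this group on C5 and the vinyl group on C1: the oxazol-2-yl member gives `C=Cc1noc(-c2ncco2)n1`, the methoxymethyl member `C=Cc1noc(COC)n1`.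

Either member's barrier starts from the separated molecules; the barriers are told in electronic energy, in the gas phase; at 1.0 kcal/mol or less a gap counts as too close to call; one set of geometries, from B3LYP-D3(BJ)/def2-SVP, serves both levels. At M06-2X/def2-TZVP the calculation gives 15.4 kcal/mol for the oxazol-2-yl member and 13.6 kcal/mol for the methoxymethyl member; between the two lies a gap of 1.8 kcal/mol, the methoxymethyl member being the lower. At ωB97M-V/def2-TZVP one finds a barrier of 12.3 kcal/mol for the oxazol-2-yl member and of 10.6 kcal/mol for the methoxymethyl member; the gap is 1.7 kcal/mol, and the lower barrier is the methoxymethyl member's. The oxazol-2-yl member's barrier moves by -3.1 kcal/mol from M06-2X/def2-TZVP to ωB97M-V/def2-TZVP, the methoxymethyl member's by -3.0 kcal/mol; the methoxymethyl member's barrier less the oxazol-2-yl member's makes a gap of -1.8 kcal/mol before the change and of -1.7 kcal/mol after, a move of 0.1 kcal/mol. With 60 pairs of 45 reactions of this class counted, a gap moves by 0.3 kcal/mol in the median where a barrier moves by 2.9 kcal/mol (sizes alone), and by 0.8 kcal/mol or less in eight pairs of ten; the order that is called at M06-2X/def2-TZVP, in 42 pairs, stands at ωB97M-V/def2-TZVP in 39, is turned round in none and is too close to call in 3; the count holds this pair too. Should a further pair of this class come up, the gap at ωB97M-V/def2-TZVP is usually found within 0.8 kcal/mol of the gap at M06-2X/def2-TZVP; a single barrier is another matter: its median move, 2.9 kcal/mol, is at least twice the gap's, 0.3 kcal/mol; these numbers are on the change of level alone, not on how true either level is. This pair's gap moves by 0.1 kcal/mol, within the 0.8 kcal/mol that eight of ten keep; and the order stands: the lower barrier is the methoxymethyl member's at M06-2X/def2-TZVP and at ωB97M-V/def2-TZVP.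

How often such an estimate holds was counted on some computed cases of the class; for further cases it may hold less often.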